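Student: How far does the barrier of this step differ from one level of theory to the next?

Tutor: Start with the ring of atoms in which the bonds change, and read it off the reaction as drawn: `C/[N:1]=[N+:6](\C)[N-:5]C(=O)C(F)(F)F.C1COC([C:3]#[CH:9])O1>>C[N:1]1[N:6](C)[N:5](C(=O)C(F)(F)F)[CH:9]=[C:3]1C1OCCO1`. At the saddle point the reacting atoms N1, N6, N5, C9 and C3 form a ring of five atoms. Let us see where those atoms come from. In the azimine, N1 carries a methyl group and is double-bonded to N6. N6 carries another methyl group and the positive charge, and it is joined to N5, which carries the negative charge and the trifluoroacetyl group. In the alkyne, C3 and C9 are joined by a triple bond; C9 bears a hydrogen, and C3 bears a five-membered ring with two oxygen atoms.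

As drawn, from left to right, this step is a 1,3-dipolar cycloaddition of an azimine to an alkyne.

Two bonds form, N1-C3 and N5-C9. N1-N6 drops to a single bond. C3-C9 is a triple bond on the left and a double bond in the product.

The saddle point and the minima on both sides were optimised at B3LYP-D3(BJ)/def2-SVP in the gas phase. Every further level here is a single point on those geometries. That leaves two questions. How high is the barrier at the geometry's own level, and what does each single point give? A word on the convention: unless something else is named, an energy here is an electronic energy at B3LYP-D3(BJ)/def2-SVP in the gas phase, and a barrier is counted from the complex of the two partners.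

The geometry's own level comes first, with a barrier in electronic energy above the complex of the two partners at B3LYP-D3(BJ)/def2-SVP in the gas phase that comes to 15.4 kcal/mol. The opening single point yields a barrier in electronic energy above the complex of the two partners at B3LYP/6-31G(d)//B3LYP-D3(BJ)/def2-SVP in the gas phase that comes to 17.1 kcal/mol. The next one returns a barrier in electronic energy above the complex of the two partners at B3LYP-D3(BJ)/6-31G(d)//B3LYP-D3(BJ)/def2-SVP in the gas phase that comes to 14.6 kcal/mol. The calculation then arrives at a barrier in electronic energy above the complex of the two partners at M06-2X/6-31G(d)//B3LYP-D3(BJ)/def2-SVP in the gas phase that comes to 16.1 kcal/mol. The final single point comes out with a barrier in electronic energy above the complex of the two partners at M06-2X/6-311+G(d,p)//B3LYP-D3(BJ)/def2-SVP in the gas phase that comes to 17.4 kcal/mol.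

What about the two ends of the path? The geometry's own level has a -51.2 kcal/mol reaction energy in electronic energy between the minima at the two ends of the path at B3LYP-D3(BJ)/def2-SVP in the gas phase. The opening single point has a -47.6 kcal/mol reaction energy in electronic energy between the minima at the two ends of the path at B3LYP/6-31G(d)//B3LYP-D3(BJ)/def2-SVP in the gas phase, and the next one has a -49.5 kcal/mol reaction energy in electronic energy between the minima at the two ends of the path at B3LYP-D3(BJ)/6-31G(d)//B3LYP-D3(BJ)/def2-SVP in the gas phase. Then comes a -54.5 kcal/mol reaction energy in electronic energy between the minima at the two ends of the path at M06-2X/6-31G(d)//B3LYP-D3(BJ)/def2-SVP in the gas phase. The final entry is a -50.5 kcal/mol reaction energy in electronic energy between the minima at the two ends of the path at M06-2X/6-311+G(d,p)//B3LYP-D3(BJ)/def2-SVP in the gas phase.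

Now back to your question: how far does each single point stand from the barrier at the geometry's own level? We take them in the same order. For the opening one, set against B3LYP-D3(BJ)/def2-SVP, B3LYP/6-31G(d)//B3LYP-D3(BJ)/def2-SVP raises the barrier, counted from the complex of the two partners, by 1.7 kcal/mol, both in electronic energy in the gas phase. For the next, set against B3LYP-D3(BJ)/def2-SVP, B3LYP-D3(BJ)/6-31G(d)//B3LYP-D3(BJ)/def2-SVP moves the barrier, counted from the complex of the two partners, by 0.8 kcal/mol, which counts as about the same, both in electronic energy in the gas phase. For the third, set against B3LYP-D3(BJ)/def2-SVP, M06-2X/6-31G(d)//B3LYP-D3(BJ)/def2-SVP moves the barrier, counted from the complex of the two partners, by 0.7 kcal/mol, which counts as about the same, both in electronic energy in the gas phase. And for the final one, set against B3LYP-D3(BJ)/def2-SVP, M06-2X/6-311+G(d,p)//B3LYP-D3(BJ)/def2-SVP raises the barrier, counted from the complex of the two partners, by 2.0 kcal/mol, both in electronic energy in the gas phase.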